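We start with what is drawn on the board: the alcohol `C[C@@H:8](c1c(F)c(F)c(F)c(F)c1F)[OH:6]` and the aldehyde `FC[CH:5]=[O:3]`. C8 bears a methyl group, the pentafluorophenyl ring, the hydroxyl oxygen O6 and H8, and H6 sits on O6. In the aldehyde, C5 bears a fluoromethyl group and a hydrogen, and it is doubly bonded to O3.

Written out, the step is `C[C@@H:8](c1c(F)c(F)c(F)c(F)c1F)[OH:6].FC[CH:5]=[O:3]>>C[C:8](c1c(F)c(F)c(F)c(F)c1F)=[O:6].FC[CH2:5][OH:3]`. Two new bonds to hydrogen form, H8-C5 and H6-O3, and two bonds break, H8-C8 and O6-H6. Along the way, C8-O6 rises to a double bond and C5-O3 drops to a single bond.

Our second alcohol is `C[C@H:8]([OH:6])c1cccc(C(F)(F)F)c1`, and the aldehyde stays as it is. The two alcohols differ in one group: a 3-(trifluoromethyl)phenyl ring stands on C8 where the pentafluorophenyl ring stood. The group that varies is therefore attached directly to a reacting atom, the carbon at which H8-C8 breaks.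

What would we look for from the structures alone? The forecaster pictured C8 carrying a partial positive charge at the transition state. A ring as electron-poor as pentafluorophenyl should aggravate that charge, while a single meta trifluoromethyl group should do so to a lesser degree. The forecaster expected the two ortho fluorines to add a penalty on the way to the compact cyclic geometry. The forecaster judged that the electronic effect would act somewhat indirectly on the reacting centre, and that the ortho penalty would be an increment on top. The forecaster expected the 3-(trifluoromethyl)phenyl member to have the lower barrier and guessed a size for the gap.

Unless the sentence names something else, read every energy as electronic energy at ωB97M-V/def2-TZVP on geometries from B3LYP-D3(BJ)/def2-SVP in the gas phase and every barrier as measured from the separated molecules. The blind forecast that the 3-(trifluoromethyl)phenyl member would have the lower barrier holds: the barrier in electronic energy above the separated molecules at ωB97M-V/def2-TZVP//B3LYP-D3(BJ)/def2-SVP in the gas phase for the 3-(trifluoromethyl)phenyl member, 23.9 kcal/mol, is lower than that for the pentafluorophenyl member, 28.0 kcal/mol. On the size of the gap, the blind forecast of 2.5 kcal/mol for the gap by which the 3-(trifluoromethyl)phenyl member would lie below the other, both barriers taken in electronic energy above the separated molecules at ωB97M-V/def2-TZVP//B3LYP-D3(BJ)/def2-SVP in the gas phase, came out 1.6 kcal/mol too small, which counts as a hit. For the pair as the calculation has it, the barrier in electronic energy above the separated molecules at ωB97M-V/def2-TZVP//B3LYP-D3(BJ)/def2-SVP in the gas phase of the pentafluorophenyl member lies 4.1 kcal/mol above that of the 3-(trifluoromethyl)phenyl member.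

Now we look at the two transition states. Charges are IAO charges and bond orders are Wiberg bond orders in the IAO basis, at B3LYP-D3(BJ)/def2-SVP. The ring stands on C8. The bonds to ask about next are H8-C8 and H8-C5. H8-C8 and H8-C5 are about equally far along at the transition state of the pentafluorophenyl member, and H8-C8 and H8-C5 are about equally far along at the transition state of the 3-(trifluoromethyl)phenyl member.

Then we move to the oxygen end of the ring of atoms, to O6-H6 and H6-O3. At the transition state of the pentafluorophenyl member, H6-O3 and O6-H6 are about equally far along, and H6-O3 and O6-H6 are about equally far along at the transition state of the 3-(trifluoromethyl)phenyl member.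

Where on the path do the two saddle points sit? The transition state is central in both members. Next we compare them atom by atom. The two members are about the same in the mean share of their change in bond order that the four forming and breaking bonds have made, the charge on H8, the charge on C8, the charge on O6, the charge on H6, the charge on C5, the charge on O3 and the synchronicity, all at the transition state.

Where does each step end? The reaction energy in electronic energy between the separate, relaxed molecules of the two sides at ωB97M-V/def2-TZVP//B3LYP-D3(BJ)/def2-SVP in the gas phase for the 3-(trifluoromethyl)phenyl member, -8.9 kcal/mol, is lower than that for the pentafluorophenyl member, -3.8 kcal/mol.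

One last line goes on the board. The barrier in electronic energy above the separated molecules at B3LYP-D3(BJ)/def2-SVP in the gas phase for the pentafluorophenyl member, 17.2 kcal/mol, is higher than that for the 3-(trifluoromethyl)phenyl member, 13.2 kcal/mol.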